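Start at the reactant end of the path, where nothing has changed yet and the open-chain cation has all its bonds as drawn. The whole step, with the reacting atoms labelled, is `C[C:2]([C+](C(F)(F)F)[CH:1]=[CH2:9])=[CH2:6]>>C[C:2]1=C(C(F)(F)F)[CH+:1][CH2:9][CH2:6]1`. The step drawn here, read from left to right, is a 4 pi electrocyclic ring closure of a pentadienyl cation.

Take the left-hand structure atom by atom, the way you would check a drawing in a notebook. It is a chain of five carbons. At one end stands C6, a methylene end, joined by a double bond to C2. C2 carries a methyl group. A single bond links C2 to the middle carbon of the chain, which has no label in the drawing, bears the formal positive charge and carries a trifluoromethyl group. From that middle carbon a single bond runs to C1, which has one hydrogen, and C1 is joined by a double bond to C9, the other methylene end. The cationic carbon therefore has an alkene arm on each side.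

Now compare the right-hand structure. C9 and C6 are joined there: C9-C6 is the one new bond of the step, and it closes the chain on itself. C9-C1 drops to a single bond. C2-C6 drops to a single bond. Nothing breaks outright. As drawn, the product has its double bond between C2 and the carbon with the trifluoromethyl group, and the formal positive charge stands on C1.

The product is a five-membered carbocycle. Going round it, the atoms are C2, the carbon with the trifluoromethyl group, C1, C9 and C6.

What do the reacting atoms bear? C6 and C9, the two atoms that join, carry hydrogens and nothing else in the reactant, and each is a methylene group in the product. The methyl group stands on C2, right next to C6. The trifluoromethyl group stands on the middle carbon, which is bonded to both C2 and C1. C1 keeps its one hydrogen throughout.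

How far a bond has come means the share that it has made of its change in Wiberg bond order between the path's two ends; energies are electronic, at B3LYP-D3(BJ)/def2-SVP, in the gas phase, counted from the minimum at the reactant end of the path. 1.2 kcal/mol up to the saddle point, -35.4 kcal/mol from end to end of the path. At the saddle point C9-C6 measures 2.47 Å (bond order 0.28). 17%: so far the forming bond has come at the saddle point; over 180 steps of the class, computed alike, the median is 29%, and the middle eight tenths run from 21% to 43%: this step lies under the lower end of that span. Cut in two at their median reaction energy, -21.1 kcal/mol, these steps part so: the more downhill half has its saddle points at a median of 25%, the other half at 38%: in this class the bonds have come less far at the saddle points of the more downhill steps; this step is of the more downhill half. Beside two other classes computed alike, from the most downhill on, each with its median reaction energy and the median of how far the bonds have come at its saddle points: 33 steps of the kind a transfer of two hydrogens from a dihydroarene to an alkene, drawn as one step: -39.0 kcal/mol, 40%; this step's own class, 180 steps: -21.1 kcal/mol, 29%; 146 steps of the kind a 1,3-silyl shift of an allylsilane: +4.1 kcal/mol, 51%. Eight of ten or more of the steps of this step's class keep within 14 points of its median; allow for as much on a next step of the class; less far the more downhill that next step is.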